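`COC(=O)[C:4](C#N)=[N+:6]=[N-:5].CO[C:3]#[CH:9]`

Start at the reacting atoms and read off what they carry. The diazo carbon C4 bears two groups, a methyl ester and a cyano group, and it has no hydrogen. The ester is joined to C4 through its carbonyl carbon, the cyano group through its own carbon. Next to C4 stands the rest of the diazo unit: C4 is doubly bonded to N6, and N6 is doubly bonded to the end nitrogen N5, with a formal plus charge on N6 and a formal minus charge on N5. In the other molecule, the alkyne, C3 bears a methoxy group through its oxygen, C9 bears a hydrogen, and a triple bond joins the two carbons. That hydrogen is the only one on either alkyne carbon.

Written out with the reacting atoms labelled, the step is `COC(=O)[C:4](C#N)=[N+:6]=[N-:5].CO[C:3]#[CH:9]>>COC(=O)[C@@:4]1(C#N)[N:6]=[N:5][C:3](OC)=[CH:9]1`.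

The step drawn here, read from left to right, is a 1,3-dipolar cycloaddition of a diazo compound to an alkyne.

Two bonds form, C4-C9 and N5-C3. The carbon with the ester and the cyano group becomes bonded to the alkyne carbon with the hydrogen, and the end nitrogen becomes bonded to the alkyne carbon with the methoxy group. No connection between atoms is cut in this step. C4-N6 drops to a single bond. C9-C3 goes from a triple bond to a double bond as drawn. N6-N5 is drawn as a double bond on both sides of the arrow. The formal charges on N6 and N5 are gone in the product.

The product, `COC(=O)[C@:4]1(C#N)[CH:9]=[C:3](OC)[N:5]=[N:6]1`, has a ring of five atoms, running C4, N6, N5, C3, C9 and back to C4. In it C4 has four different neighbours: the ester carbon, the cyano carbon, N6 and C9, and it is drawn with a defined configuration. The ester and the cyano group are unchanged as drawn. C3 keeps its methoxy group and C9 keeps its hydrogen, and these two ring carbons share the ring's carbon-carbon double bond.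

At the saddle point the reacting atoms C4, N6, N5, C3 and C9 form a ring of five atoms, and the ester's carbonyl group is s-trans to the C4-N6 bond.

How far a bond has come means the share that it has made of its change in Wiberg bond order between the path's two ends; energies are electronic, at B3LYP-D3(BJ)/def2-SVP, in the gas phase, counted from the complex of the two partners. 22.9 kcal/mol up to the saddle point, -42.6 kcal/mol from end to end of the path. The saddle point has C4-C9 at 2.30 Å (bond order 0.26) and N5-C3 at 2.15 Å (bond order 0.30). At the saddle point the two forming bonds have come 27% of their way on the mean; its class, 233 steps computed alike, has a median of 27%, with eight of ten from 23% to 30%: this step lies inside that span. Halved at the median of their reaction energies, -44.0 kcal/mol, these steps show a median of 25% at the saddle points of the more downhill half and of 28% in the other half: in this class the bonds have come less far at the saddle points of the more downhill steps; this step is of the less downhill half. Three classes computed alike, in the order of their median reaction energies, each with that median and with the median of how far the bonds have come at its saddle points: this step's own class, 233 steps: -44.0 kcal/mol, 27%; 434 steps of the kind a 1,3-dipolar cycloaddition of an azide to an alkene: -21.0 kcal/mol, 35%; 152 steps of the kind a [1,5]-sigmatropic shift of a silyl group around a cyclopentadiene ring: +1.4 kcal/mol, 51%. A next step of this step's class has 4 points to allow for around the class's median: eight of ten or more of its steps keep within that; less far the more downhill that next step is.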